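Ethyl member: `CC[C:1]#[N+:3][O-:4].CC[C:6]#[C:2]C>>CC[c:1]1[n:3][o:4][c:6](CC)[c:2]1C`

Bromo member: `CC[C:1]#[N+:3][O-:4].C[C:2]#[C:6]Br>>CC[c:1]1[n:3][o:4][c:6](Br)[c:2]1C`

As drawn, from left to right, either reaction is a 1,3-dipolar cycloaddition of a nitrile oxide to an alkyne.

What stays the same in both reactions is the nitrile oxide, propanenitrile oxide. C1 carries an ethyl group and is triple-bonded to N3; N3 has the formal plus charge and a single bond to O4, which has the formal minus charge. The partner in each case is an alkyne with its triple bond between C2 and C6, and C2 carries a methyl group in both. Two bonds form in both reactions: C1-C2 and O4-C6. No bond breaks as drawn. The atoms C1, N3, O4, C6 and C2 end up as a ring of five atoms.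

The one change sits on C6: the ethyl member has an ethyl group there, and the bromo member has a bromine atom. The varied group therefore stands directly on an atom that takes a new bond, the carbon end of O4-C6. Both products are isoxazoles with an ethyl group on C1 and a methyl group on C2. The ethyl member's product has a second ethyl group on C6, and the bromo member's product is a bromoisoxazole with its bromine on C6.

The two barriers have the same kind of zero: the separated molecules; both kinds of energy rest on the geometries computed at B3LYP-D3(BJ)/def2-SVP, and the harmonic frequencies are computed there too; no lower barrier is named where the two lie within 1.0 kcal/mol; every barrier below is computed at B3LYP-D3(BJ)/def2-SVP in the gas phase; for the free energies every molecule counts as an ideal gas at 1 atm and 298.15 K; two freely moving molecules have become one body at the saddle point, which trades translation and rotation for vibration, and the free energy counts this trade where the electronic energy does not.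

The ethyl member's barrier stands at 12.9 kcal/mol and the bromo member's at 14.3 kcal/mol in electronic energy; the gap is 1.4 kcal/mol, and the lower barrier is the ethyl member's.

The ethyl member comes to a barrier of 26.7 kcal/mol in free energy, the bromo member to one of 26.3 kcal/mol: the two lie 0.4 kcal/mol apart, too close to call.

The ethyl member's barrier moves by +13.8 kcal/mol from electronic energy to free energy, the bromo member's by +12.0 kcal/mol; the bromo member's barrier less the ethyl member's makes a gap of +1.4 kcal/mol before the change and of -0.4 kcal/mol after, a move of 1.8 kcal/mol.

Taking the counted pairs of the class together, 244 pairs of 171 reactions, a barrier's move has a median size of 12.2 kcal/mol, a gap's move one of 0.6 kcal/mol, and eight of ten gaps move by no more than 1.3 kcal/mol; the order that is called in electronic energy, in 130 pairs, stands in free energy in 106, is turned round in 1 and is too close to call in 23; this pair is one of those counted.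

Should a further pair of this class come up, take the gap in electronic energy as the estimate of the gap in free energy, usually to within 1.3 kcal/mol; against a gap's 0.6 kcal/mol, a barrier's own median move is 12.2 kcal/mol: twice as much or more; how true the harmonic treatment is lies outside these numbers.

Worked on this pair: a move of 1.8 kcal/mol, beyond the allowance of 1.3 kcal/mol; and the order that is called in electronic energy cannot be called in free energy.

How often such an estimate holds was counted on some computed cases of the class; for further cases it may hold less often.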